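Which bonds have to be made and broken can be read from the labels in `COC[C@@H]1C[C@@H:9]2[N:4]=[N:6][C@@:2]1(C)[N:8]=[N:1]2>>COC[C@@H]1C[CH:9]=[N:4][N:6]=[C:2]1C.[N:1]#[N:8]`. Two bonds break, C2-N8 and N1-C9, and the drawing shows no new connection between atoms. C2-N6 rises to a double bond, C9-N4 rises to a double bond and N8-N1 rises to a triple bond, while N4-N6 drops to a single bond. In the starting material, C2 and C9 are the two bridgeheads, linked by three bridges of two atoms each: N4-N6, N8-N1, and a pair of carbons that carries the methoxymethyl group. C2 also bears a methyl group and C9 a hydrogen. Once N8 and N1 have left as dinitrogen, a six-membered ring remains, holding C2, N6, N4, C9 and that pair of carbons.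

The step drawn here, read from left to right, is a retro-Diels-Alder loss of dinitrogen from the bicyclic adduct of an azine and an alkene.

As a synthetic chemist, I want three things from the calculation. How high is the barrier to losing the nitrogen? How far does that figure differ from level to level? And how much energy lies between the two sides? The saddle point and the minima on both sides were optimised at B3LYP-D3(BJ)/def2-SVP in the gas phase, and every other level named here is a single point on those geometries. The level is B3LYP-D3(BJ)/def2-SVP in the gas phase and the energies are given in electronic energy, unless something else is named; a barrier is counted from the reactant at its lowest located minimum.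

Five other levels come into it, taken one at a time. Going from B3LYP-D3(BJ)/def2-SVP to B3LYP/def2-SVP//B3LYP-D3(BJ)/def2-SVP, in electronic energy in the gas phase, moves the barrier, counted from the reactant at its lowest located minimum, by 0.3 kcal/mol, which counts as about the same. The next level changes the basis set of that one. Going from B3LYP-D3(BJ)/def2-SVP to B3LYP/6-31G(d)//B3LYP-D3(BJ)/def2-SVP, in electronic energy in the gas phase, moves the barrier, counted from the reactant at its lowest located minimum, by 0.1 kcal/mol, which counts as about the same (this shift includes the effect of dropping the dispersion correction). The level after it keeps this basis set. Going from B3LYP-D3(BJ)/def2-SVP to M06-2X/6-31G(d)//B3LYP-D3(BJ)/def2-SVP, in electronic energy in the gas phase, raises the barrier, counted from the reactant at its lowest located minimum, by 2.6 kcal/mol. Two levels remain, and they share one basis set. Going from B3LYP-D3(BJ)/def2-SVP to B3LYP-D3(BJ)/def2-TZVP//B3LYP-D3(BJ)/def2-SVP, in electronic energy in the gas phase, lowers the barrier, counted from the reactant at its lowest located minimum, by 1.1 kcal/mol. The last of the five has a different name in front of that basis set. Going from B3LYP-D3(BJ)/def2-SVP to PBE0-D3(BJ)/def2-TZVP//B3LYP-D3(BJ)/def2-SVP, in electronic energy in the gas phase, raises the barrier, counted from the reactant at its lowest located minimum, by 2.8 kcal/mol.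

Now the heights themselves, in that same order, with the level of the geometries at the head. The calculation finds a 10.4 kcal/mol barrier in electronic energy above the reactant at its lowest located minimum at B3LYP-D3(BJ)/def2-SVP in the gas phase. Next in line stands a 10.7 kcal/mol barrier in electronic energy above the reactant at its lowest located minimum at B3LYP/def2-SVP//B3LYP-D3(BJ)/def2-SVP in the gas phase. Then comes a 10.5 kcal/mol barrier in electronic energy above the reactant at its lowest located minimum at B3LYP/6-31G(d)//B3LYP-D3(BJ)/def2-SVP in the gas phase. After that stands a 13.0 kcal/mol barrier in electronic energy above the reactant at its lowest located minimum at M06-2X/6-31G(d)//B3LYP-D3(BJ)/def2-SVP in the gas phase. The run of barriers goes on with a 9.3 kcal/mol barrier in electronic energy above the reactant at its lowest located minimum at B3LYP-D3(BJ)/def2-TZVP//B3LYP-D3(BJ)/def2-SVP in the gas phase. It closes with a 13.3 kcal/mol barrier in electronic energy above the reactant at its lowest located minimum at PBE0-D3(BJ)/def2-TZVP//B3LYP-D3(BJ)/def2-SVP in the gas phase.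

What remains is the energy between the two sides, again in the same order. For the loss of nitrogen as a whole, the calculation has a reaction energy in electronic energy between the separate, relaxed molecules of the two sides at B3LYP-D3(BJ)/def2-SVP in the gas phase that comes to -32.9 kcal/mol. Next in line stands a reaction energy in electronic energy between the separate, relaxed molecules of the two sides at B3LYP/def2-SVP//B3LYP-D3(BJ)/def2-SVP in the gas phase that comes to -38.2 kcal/mol. Then comes a reaction energy in electronic energy between the separate, relaxed molecules of the two sides at B3LYP/6-31G(d)//B3LYP-D3(BJ)/def2-SVP in the gas phase that comes to -36.3 kcal/mol. After that stands a reaction energy in electronic energy between the separate, relaxed molecules of the two sides at M06-2X/6-31G(d)//B3LYP-D3(BJ)/def2-SVP in the gas phase that comes to -32.3 kcal/mol. The run goes on with a reaction energy in electronic energy between the separate, relaxed molecules of the two sides at B3LYP-D3(BJ)/def2-TZVP//B3LYP-D3(BJ)/def2-SVP in the gas phase that comes to -38.1 kcal/mol. It closes with a reaction energy in electronic energy between the separate, relaxed molecules of the two sides at PBE0-D3(BJ)/def2-TZVP//B3LYP-D3(BJ)/def2-SVP in the gas phase that comes to -28.2 kcal/mol.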